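`CC(=O)O[C:7](/[CH:2]=[CH:1]/COC[CH:6]=[CH2:8])=[CH2:5]`

Notes to self, tethered case. The ester group sits on C7 through its single-bonded oxygen, and C7 also carries the methylene end C5 and is joined to C2. C2 is double-bonded to C1. C1 bears a methylene that leads through the ether oxygen and a second methylene to C6, and C6 is double-bonded to the methylene end C8. So C5, C7, C2 and C1 make up the diene, C6 and C8 are the alkene partner, and a three-atom tether links C1 to C6. The step as drawn: `CC(=O)O[C:7](/[CH:2]=[CH:1]/COC[CH:6]=[CH2:8])=[CH2:5]>>CC(=O)O[C:7]1=[CH:2][C@H:1]2COC[C@@H:6]2[CH2:8][CH2:5]1`. The step drawn here, read from left to right, is an intramolecular Diels-Alder reaction.

Two bonds form, C1-C6 and C5-C8. C2-C7 rises to a double bond, while C1-C2, C7-C5 and C6-C8 each drop to a single bond. The product as drawn holds a six-membered carbon ring fused to a five-membered ring that contains the ether oxygen. This is the trans path.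

The forecaster thought that the ester oxygen on C7 would raise the reactivity somewhat. It reasoned that an alkene with no activating group would give no strong electronic bias between the two new bonds. The forecaster argued that the tether would hold C6 close to C1 while C8 stayed free; C1-C6 should then change before C5-C8. The transition state should lie near the midpoint of the transformation, with both new bonds partly made. A single transition state and no intermediate were expected, so the path should run in one stage. The forecaster also thought that the short ether tether would impose some cost in closing its ring, and that cost should enter the barrier.

Now the path. The setting, unless another is named: electronic energy, B3LYP-D3(BJ)/def2-SVP, the gas phase, with a barrier measured from the minimum at the reactant end of the path. Bond orders are Wiberg bond orders in the IAO basis. The bonds to watch are C1-C6 and C5-C8: 25% of the way along the stretch of the path in which the bonds change, the electronic energy at B3LYP-D3(BJ)/def2-SVP in the gas phase lies 15.4 kcal/mol above the minimum at the reactant end of the path; C1-C6 measures 2.41 Å (bond order 0.13), C5-C8 measures 2.57 Å (0.13).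

Where does the transition state lie? The transition state comes at 47% of the stretch of the path in which the bonds change. The blind forecast that the transition state would be central does not hold: judged by how far the bond changes have come at the transition state, 35% on average (under 40% early, over 60% late), the transition state is early; the per cent of the stretch says where it lies on the way, which is another measure.

How do C1-C6 and C5-C8 stand at the transition state? At the transition state, C1-C6 and C5-C8 are about equally far along. C1-C6 is half changed at 56% of the stretch of the path in which the bonds change, and C5-C8 is half changed at 55% of that stretch. On the sequence: the blind forecast that C1-C6 would change before C5-C8 along the path stays open: the calculation does not settle it. For the form of the profile, the forecast that the path would run in one stage holds: the path has a single stage.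

How high is the climb? The calculation gives a barrier that comes to 23.4 kcal/mol above the minimum at the reactant end of the path, in electronic energy at ωB97M-V/def2-TZVP//B3LYP-D3(BJ)/def2-SVP in the gas phase. Beside it stands a barrier that comes to 19.5 kcal/mol above the minimum at the reactant end of the path, in electronic energy at B3LYP-D3(BJ)/def2-SVP in the gas phase. The blind forecast of 27.0 kcal/mol for the barrier in electronic energy above the minimum at the reactant end of the path at B3LYP-D3(BJ)/def2-SVP in the gas phase lies 7.5 kcal/mol over the calculated value.

Back on the path, C1-C6 and C5-C8 once again: 74% of the way along the stretch of the path in which the bonds change, the electronic energy at B3LYP-D3(BJ)/def2-SVP in the gas phase lies 4.7 kcal/mol above the minimum at the reactant end of the path; C1-C6 measures 1.88 Å (bond order 0.75), C5-C8 measures 1.98 Å (0.78). From the point at 74% of that stretch the energy has 40.9 kcal/mol yet to fall to the minimum at the product end of the path. The step comes with a reaction energy of -36.2 kcal/mol between the minima at the two ends of the path, in electronic energy at B3LYP-D3(BJ)/def2-SVP in the gas phase.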